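Which bonds change in the step `CC(=O)O[C@H:1]1[CH:5]=[C:9](C)[O:7]1>>CC(=O)O/[CH:1]=[CH:5]/[C:9](C)=[O:7]`, and what does the calculation give for its two sides? The reactant `CC(=O)O[C@H:1]1[CH:5]=[C:9](C)[O:7]1` is a ring of four atoms that holds one oxygen and one carbon-carbon double bond. An acetoxy group and a hydrogen sit on C1, which is a stereocentre as drawn; C5 carries a hydrogen and C9 a methyl group. The step drawn here, read from left to right, is a four-electron ring opening of a 2H-oxete. The product `C[C:9](=[O:7])/[CH:5]=[CH:1]/OC(C)=O` is an open chain: a methyl ketone whose carbonyl carbon is C9, with an acetoxy group on C1 at the far end of a carbon-carbon double bond. That double bond is drawn trans, with the acetoxy oxygen and C9 on opposite sides. O7-C1 breaks, and the drawing shows no bond between atoms that were unbonded on the left. C5-C1 rises to a double bond, C9-C5 drops to a single bond, and O7-C9 rises to a double bond. The stereocentre at C1 is gone on the product side. Geometries, harmonic frequencies and energies are all computed at B3LYP-D3(BJ)/def2-SVP in the gas phase; in this class one molecule becomes another; a reaction energy here is the product side's energy less the reactant side's, taken between the reactant and the product, each at its lowest located minimum. This step has an electronic reaction energy of -27.7 kcal/mol; with zero-point energy it stands at -28.3 kcal/mol: a correction of -0.6 kcal/mol. With the count of molecules unchanged no vibration is won from free motion or lost to it; each vibration holds zero-point energy even at absolute zero, and the correction comes from how stiff the vibrations are on either side. Whatever the class, over 14,077 computed steps in which one molecule becomes another, the largest with 26 non-hydrogen atoms, around a median of 0.0 kcal/mol, four in five of the corrections lie from -0.9 kcal/mol to +1.8 kcal/mol; for any such step of a class not counted here the electronic reaction energy stands as the estimate; margin 1.8 kcal/mol. In this class by itself 319 steps are counted: a median correction of -0.5 kcal/mol, with four in five from -0.9 kcal/mol to -0.2 kcal/mol; the step told here stands inside that range. The class's rule gives a further step's reaction energy with zero-point energy as its electronic reaction energy less 0.5 kcal/mol, give or take 0.4 kcal/mol (how far that range reaches from its median); neither margin says how accurate a reaction energy is at this level: each measures the spread of the correction. Worked on this step, the rule by the count of molecules keeps -27.7 kcal/mol; computed: -28.3 kcal/mol; 0.6 kcal/mol apart, inside the count's margin of 1.8 kcal/mol. By the class's median, -27.7 kcal/mol less 0.5 kcal/mol, the estimate for this step is -28.2 kcal/mol: a gap of 0.1 kcal/mol to the computed -28.3 kcal/mol, inside the class's margin of 0.4 kcal/mol; on this step the class's rule is the closer of the two.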